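Bonds to make and break in `C[C:5](C)=[C:1](N)[C:8](=[O:6])[NH:2]C>>C[C:5](C)([C:1](N)=[C:8]=[O:6])[NH:2]C`: N2-C5 forms and N2-C8 breaks. What changes in this step is this: a carbon-nitrogen bond forms, a carbon-nitrogen bond breaks, a carbon-carbon single bond becomes a double bond and a carbon-carbon double bond becomes a single bond; the class of this step holds steps that start from one molecule, taken from two public data sets and computed anew, that share one pattern of such changes with it. For the class it counts which bonds change and which of them share an atom, nothing else in the molecule; no member has more than 9 non-hydrogen atoms.

Start with what's drawn on the left. The reactant is an open-chain secondary amide. C8 is its carbonyl carbon, and it bears the oxygen O6, the amide nitrogen N2 and the alkene carbon C1. N2 carries one methyl group and one hydrogen. C1 carries an amino group and is double-bonded to C5, and C5 carries two methyl groups and no hydrogen. Worth noting for later: C8 and C5 are both joined to C1, and N2 is bonded to C8 alone of the two. C1-C5 drops to a single bond and C8-C1 rises to a double bond. At the saddle point N2, C5, C1 and C8 form a ring of four atoms, and O6 lies outside that ring. The product is a ketene. In it C8 bears just C1 and O6, each by a double bond; C1 bears that double bond, the amino group and C5; C5 bears N2, C1 and two methyl groups; and N2, now a secondary amine nitrogen, bears C5, its methyl group and its hydrogen.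

B3LYP-D3(BJ)/def2-SVP, gas phase, for energies, geometries and harmonic frequencies alike; in this class one molecule passes through the saddle point, and both barriers count from the minimum at the reactant end of the path. The energy that vibrations keep at absolute zero, the zero-point energy, differs between starting point and saddle point: that difference is added to the electronic barrier. With zero-point energy the barrier of this step reads 55.6 kcal/mol, in electronic energy 57.2 kcal/mol: they differ by the correction, -1.6 kcal/mol. 165 steps of the class are counted: their median correction is -1.8 kcal/mol, and four of five run from -2.9 kcal/mol to -1.1 kcal/mol; this step's correction lies inside that range. For a further step of the class: its electronic barrier less 1.8 kcal/mol, margin 1.1 kcal/mol: enough in at least four of five counted steps. Here: 57.2 kcal/mol less 1.8 kcal/mol leaves 55.4 kcal/mol, against 55.6 kcal/mol computed: 0.2 kcal/mol apart, inside the margin.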